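Question: in `C[CH:3](CO[C:4](O)=[O:5])[CH3:9]>>C[C:3](CO[CH:4](O)[OH:5])=[CH2:9]`, what does a reader of the bare structures forecast for the barrier, for the two forming bonds and for the position of the transition state, and what does the calculation return on each point?

The forecaster pictured a double hydrogen transfer inside one molecule. As drawn, H3 leaves the tertiary carbon C3 and goes to the carbonyl carbon C4, and H9 leaves the methyl carbon C9 and goes to the carbonyl oxygen O5. The reactant `C[CH:3]([CH3:9])CO[C:4](=[O:5])O` becomes the product `[CH2:9]=[C:3](C)CO[CH:4](O)[OH:5]`, which has an alkene where the isobutyl branch stood and two hydroxyl groups on C4.

The forecaster reasoned that both hydrogens would have to travel through awkward rings. It thought that neither ring would let a hydrogen move along a straight line between the atom it leaves and the atom it joins. The forecaster argued that the hydrogen bound for C4 would get no electronic help from that carbon. It reasoned further that one transfer would want to be a proton transfer and the other a hydride transfer, and, mistakenly, that a single transition state could serve only one of them, when in fact a carbonyl group can take up a proton and a hydride in one concerted step. The forecaster judged that giving up the carbon-oxygen double bond for a carbon-carbon double bond would cost energy overall. From that cost the transition state was expected to lie late, with both forming bonds already short. On all these grounds a very high barrier was expected.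

Now the computed structure. The reacting atoms form a ring of six atoms at the saddle point, which has a single imaginary frequency of 1618i cm-1. The bond from the migrating hydrogen to the carbonyl carbon comes out with a C4-H3 distance of 1.23 Å at the transition state, against a C4-H3 distance of 1.11 Å at the product end of the path. The blind forecast of 1.40 Å for C4-H3 at the transition state was 0.17 Å too long. On the oxygen side the optimised saddle point has an O5-H9 distance of 1.30 Å, and the finished hydroxyl group has an O5-H9 distance of 0.97 Å at the product end of the path. For this second forming bond, the blind forecast of 1.20 Å for O5-H9 at the transition state was 0.10 Å too short, which counts as a hit. The two breaking bonds each begin at an ordinary length for a bond from carbon to hydrogen, with a C3-H3 distance of 1.10 Å at the reactant end of the path and a C9-H9 distance of 1.10 Å. At the saddle point, C9-H9 at the transition state, 1.33 Å, is shorter than C3-H3, 1.56 Å.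

How far has each bond come? A word on terms: by bond order is meant the Wiberg bond order in the IAO basis, by charge the IAO charge, at B3LYP-D3(BJ)/def2-SVP. On the pair that carries H3, C4-H3 has covered 69% of the way to its product bond order at the transition state, and C3-H3 has covered 70% of the way to its product bond order. On the pair that carries H9, O5-H9 has covered 46% of the way to its product bond order, and C9-H9 has covered 50% of the way to its product bond order. The carbon skeleton and the carbonyl group respond as well, with a C3-C9 bond order of 1.34 and a C4-O5 bond order of 1.26. Over the whole set, on average the four forming and breaking bonds stand at 59% of their change in bond order. Along the path the bonds change in one stage. As to where the saddle point lies, the blind forecast that the transition state would be late does not hold: this is a central transition state.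

What remains is the energy. The convention comes once: what follows is electronic energy at ωB97M-V/def2-TZVP on geometries from B3LYP-D3(BJ)/def2-SVP in the gas phase wherever nothing else is named, with each barrier counted from the minimum at the reactant end of the path. The two ends of the path are separated by a reaction energy of 31.5 kcal/mol in electronic energy between the minima at the two ends of the path at ωB97M-V/def2-TZVP//B3LYP-D3(BJ)/def2-SVP in the gas phase. Other functionals on the same structures return a barrier in electronic energy above the minimum at the reactant end of the path at B3LYP-D3(BJ)/def2-SVP in the gas phase that comes to 82.6 kcal/mol and a barrier in electronic energy above the minimum at the reactant end of the path at M06-2X/def2-TZVP//B3LYP-D3(BJ)/def2-SVP in the gas phase that comes to 87.3 kcal/mol. The reference treatment yields a barrier in electronic energy above the minimum at the reactant end of the path at ωB97M-V/def2-TZVP//B3LYP-D3(BJ)/def2-SVP in the gas phase that comes to 86.2 kcal/mol. The blind forecast of 98.0 kcal/mol for the barrier in electronic energy above the minimum at the reactant end of the path at ωB97M-V/def2-TZVP//B3LYP-D3(BJ)/def2-SVP in the gas phase was 11.8 kcal/mol too high.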